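`CC(=O)[C:9]#[N+:4][O-:6].COC(=O)O[CH:1]=[CH2:2]`

Five atoms carry every change in this step, and at the saddle point they form a ring: C9, N4 and O6 of `CC(=O)[C:9]#[N+:4][O-:6]`, and C1 and C2 of `COC(=O)O[CH:1]=[CH2:2]`. Read from the drawn structures, C9-C1 forms and O6-C2 forms. The triple bond C9-N4 is drawn as a double bond in the product, and C1-C2 drops to a single bond. C1 bears the carbonate oxygen, C2 is the methylene end, and C9 bears the acetyl group. What comes out is `COC(=O)O[C@H:1]1[C:9](C(C)=O)=[N:4][O:6][CH2:2]1`.

What has to be known before any barrier is quoted? Where the geometries come from, and what the number is counted from. The saddle point and the minima on both sides were optimised at B3LYP-D3(BJ)/def2-SVP; each other level is a single point on those structures. As for the convention, energies are given in electronic energy at B3LYP-D3(BJ)/def2-SVP in the gas phase, unless something else is named, and a barrier is counted from the separated molecules.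

A sceptic then asks: how much of a quoted barrier belongs to the reaction, and how much to the level that was chosen? Take the change of basis set under the same functional as the opening test. Here, in electronic energy in the gas phase, the change from B3LYP-D3(BJ)/def2-SVP to B3LYP-D3(BJ)/6-31G(d)//B3LYP-D3(BJ)/def2-SVP lowers the barrier, counted from the separated molecules, by 1.8 kcal/mol. And what does the other functional do, with the basis set kept? In that case, in electronic energy in the gas phase, the change from B3LYP-D3(BJ)/def2-SVP to ωB97X-D/def2-SVP//B3LYP-D3(BJ)/def2-SVP raises the barrier, counted from the separated molecules, by 4.0 kcal/mol.

With the shifts known, how high does the saddle point stand at each level? The geometry's own level yields a 10.3 kcal/mol barrier in electronic energy above the separated molecules at B3LYP-D3(BJ)/def2-SVP in the gas phase. The single points with the other basis set return an 8.5 kcal/mol barrier in electronic energy above the separated molecules at B3LYP-D3(BJ)/6-31G(d)//B3LYP-D3(BJ)/def2-SVP in the gas phase. With the other functional, the calculation finds a 14.3 kcal/mol barrier in electronic energy above the separated molecules at ωB97X-D/def2-SVP//B3LYP-D3(BJ)/def2-SVP in the gas phase.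

What does the closed product give back? The optimisation level has a reaction energy of -44.7 kcal/mol in electronic energy between the separate, relaxed molecules of the two sides at B3LYP-D3(BJ)/def2-SVP in the gas phase. Next stands a reaction energy of -48.6 kcal/mol in electronic energy between the separate, relaxed molecules of the two sides at B3LYP-D3(BJ)/6-31G(d)//B3LYP-D3(BJ)/def2-SVP in the gas phase. The remaining single points come to a reaction energy of -50.6 kcal/mol in electronic energy between the separate, relaxed molecules of the two sides at ωB97X-D/def2-SVP//B3LYP-D3(BJ)/def2-SVP in the gas phase.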